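The hydrogen member is drawn as `[CH:5]#[N+:8][S-:4].CC[C:6](C=O)=[CH2:2]>>CC[C@@:6]1(C=O)[S:4][N:8]=[CH:5][CH2:2]1`, the methyl member as `C[C:5]#[N+:8][S-:4].CC[C:6](C=O)=[CH2:2]>>CC[C@:6]1(C=O)[S:4][N:8]=[C:5](C)[CH2:2]1`.

Taken from left to right as drawn, the one reaction is a 1,3-dipolar cycloaddition of a nitrile sulfide to an alkene and so is the other.

Both reactions start from the same alkene, `[CH2:2]=[C:6](C=O)CC`: its carbon C6 carries an ethyl group and a formyl group, and its carbon C2 is a methylene end, joined to C6 by a double bond. Beside it on the left-hand side stands a nitrile sulfide, a chain of the three atoms C5, N8 and S4, with a triple bond C5-N8, a positive formal charge on N8 and a negative one on S4: `[CH:5]#[N+:8][S-:4]` in the hydrogen member, `C[C:5]#[N+:8][S-:4]` in the methyl member. The right-hand side of each reaction is a single molecule, `CC[C@:6]1(C=O)[CH2:2][CH:5]=[N:8][S:4]1` in the hydrogen member and `CC[C@@:6]1(C=O)[CH2:2][C:5](C)=[N:8][S:4]1` in the methyl member, with a ring of five atoms: S4, N8, C5, C2 and C6. The new bonds are C5-C2 and S4-C6, the same two in both members. C5-N8 is a double bond on the right-hand side, C2-C6 drops to a single bond, and the two formal charges are gone. Every pair of atoms bonded on the left-hand side is still bonded on the right-hand side. The one changed group sits on C5: a hydrogen atom in the hydrogen member, a methyl group in the methyl member. On both sides it is bonded directly to C5, an atom whose bonds change.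

Reaction energies are ranked with their signs, the more negative being the lower, and not ranked at 1.0 kcal/mol or less apart; the four numbers rest on the structures optimised at B3LYP-D3(BJ)/def2-SVP, on which the harmonic frequencies are computed at the same level; both reaction energies are defined alike: the difference between the separate, relaxed molecules of the two sides, with the left-hand side subtracted; the level B3LYP-D3(BJ)/def2-SVP and the gas phase are common to the four reaction energies; free energy is meant at 298.15 K, with each molecule as an ideal gas at 1 atm; two molecules end as one in both reactions: translation and rotation are given up for vibration, a loss of entropy that the free energy counts and the electronic energy does not. In electronic energy, -44.1 kcal/mol is computed as the reaction energy of the hydrogen member, -41.6 kcal/mol as that of the methyl member, so that the hydrogen member lies 2.5 kcal/mol lower. In free energy the reaction energy of the hydrogen member is -27.9 kcal/mol and that of the methyl member -25.4 kcal/mol: the hydrogen member is lower in reaction energy by 2.5 kcal/mol. Run the methyl member's reaction forwards and the hydrogen member's backwards, on paper: the energy of that exchange is the methyl member's reaction energy less the hydrogen member's. On going from electronic energy to free energy the reaction energy of the hydrogen member shifts by +16.2 kcal/mol, the one of the methyl member by +16.2 kcal/mol: the difference stays at +2.5 kcal/mol, the same to the tenth. In this class, where 1,131 pairs of 621 reactions are counted, a reaction energy shifts by 17.4 kcal/mol in the median, a difference by 0.7 kcal/mol (sizes only); eight in ten differences change by 1.4 kcal/mol at most; for the 879 pairs that can be ranked in electronic energy, the ranking in free energy is the same in 802, reversed in none and too close to call in 77; that count includes this pair. If a further pair from the class is to be judged, estimate the difference in free energy by the one in electronic energy; eight times out of ten the two lie within 1.4 kcal/mol; in 802 of the 879 ranked pairs the lower member stays the same; for a single reaction energy the median shift is 17.4 kcal/mol, two times the difference's 0.7 kcal/mol or more; whether the harmonic treatment is right in itself, these counts do not say. In this pair the difference is the same to the tenth at both settings, within the rule's 1.4 kcal/mol; the hydrogen member stays the lower member, in electronic energy and in free energy.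

How often such an estimate holds was counted on some computed cases of the class; for further cases it may hold less often.

On the same geometries the more reliable ωB97M-V/def2-TZVP gives electronic reaction energies of -51.0 kcal/mol for the hydrogen member and -48.7 kcal/mol for the methyl member.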